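Question: which bond changes carry the open chain into the ring in `CC(=O)c1ccc([C:3](/[CH:6]=[CH:5]\[CH:9]=[CH2:8])=[O:1])cc1>>CC(=O)c1ccc([C:3]2=[CH:6][CH:5]=[CH:9][CH2:8][O:1]2)cc1`, and how high is the barrier on the way?

C3 is the carbonyl carbon. It bears the carbonyl oxygen O1, a benzene ring with an acetyl group at its para position, and the unsaturated chain through C6, C5 and C9. That chain stops at C8, a methylene end. The benzene ring and its acetyl group are drawn alike on both sides. One bond forms, C8-O1, and none breaks. The product as drawn holds a six-membered ring with one oxygen in it. In the drawing, C3-O1 drops to a single bond, and so do C5-C6 and C8-C9. C6-C3 and C9-C5 each rise to a double bond.

The step drawn here, read from left to right, is a 6 pi electrocyclic ring closure.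

The forecaster reasoned that the oxygen lone pair and the polarised carbonyl would make the terminal atoms complementary, and it expected a soft closure. The forecaster reasoned that conjugation from the aryl ring into the carbonyl would be partly given up on closing. It expected that loss to give a central transition state between open chain and ring. The forecaster expected a path in one stage through one cyclic transition state, with no intermediate or shoulder.

Now the path. Unless something else is named, an energy here is an electronic energy at B3LYP-D3(BJ)/def2-SVP in the gas phase and a barrier is counted from the minimum at the reactant end of the path. Bond orders are Wiberg bond orders in the IAO basis. The pair to watch is C8 and O1: at 2% of the stretch of the path in which the bonds change, the electronic energy at B3LYP-D3(BJ)/def2-SVP in the gas phase is 11.4 kcal/mol above the minimum at the reactant end of the path, with C8-O1 at 2.32 Å (bond order 0.10).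

Where does the transition state lie? The transition state lies at 43% of the stretch of the path in which the bonds change. The blind forecast that the transition state would be central does not hold: early or late is judged here by the bond order: the forming bond has come 37% of its way at the transition state (early under 40%, late over 60%), which makes it early; the place on the way, in per cent of the stretch, is a second measure. As for the shape of the path, the blind forecast that the path would run in one stage holds: along the path the bonds change in one stage.

How high is the barrier? The calculation gives a barrier that comes to 16.8 kcal/mol above the minimum at the reactant end of the path, in electronic energy at ωB97M-V/def2-TZVP//B3LYP-D3(BJ)/def2-SVP in the gas phase. Beside it stands a barrier that comes to 16.4 kcal/mol above the minimum at the reactant end of the path, in electronic energy at B3LYP-D3(BJ)/def2-SVP in the gas phase. The blind forecast of 22.0 kcal/mol for the barrier in electronic energy above the minimum at the reactant end of the path at B3LYP-D3(BJ)/def2-SVP in the gas phase came out 5.6 kcal/mol too high.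

Then C8-O1 once again: at 96% of the stretch of the path in which the bonds change, the electronic energy at B3LYP-D3(BJ)/def2-SVP in the gas phase is 0.8 kcal/mol above the minimum at the reactant end of the path, with C8-O1 at 1.51 Å (bond order 0.88). At 96% of that stretch the path is not yet at its end: the energy there lies 7.1 kcal/mol above the minimum at the product end of the path. The step has a reaction energy of -6.3 kcal/mol between the minima at the two ends of the path, in electronic energy at B3LYP-D3(BJ)/def2-SVP in the gas phase.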